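Start with the drawn structures, and with what sits on the atoms that react. The hydrogen member pairs `C=CC=C` with `CN=O`; the fluoro member pairs `C=C/C=C/F` with that same nitroso partner. Put labels on the atoms and you have `[CH2:6]=[CH:7][CH:9]=[CH2:5].C[N:8]=[O:1]>>C[N:8]1[CH2:6][CH:7]=[CH:9][CH2:5][O:1]1`. Which bonds must change? C6-N8 and C5-O1 are the two new bonds. C7-C9 rises to a double bond, while C6-C7, C9-C5 and N8-O1 each drop to a single bond. The product is drawn with a six-membered ring. And where does the one change sit? It sits on C6, a carbon that gains a bond to N8: a hydrogen in one member, a fluorine in the other. C5, at the far end of the diene, carries two hydrogens in both.

What would you expect from these structures alone? The forecaster reasoned that fluorine would pull electrons strongly through the sigma framework at C6. The forecaster argued that C6 would then be a poorer partner for the electrophilic nitrogen. Its lone pairs might push some density into the diene, but the forecaster judged that donation weak. The incoming nitrogen would also bring its lone pair and methyl group close to the fluorine lone pairs, and that contact should add repulsion. The forecaster concluded that the hydrogen member would have the lower barrier, and it guessed a size for the gap.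

The level is ωB97M-V/def2-TZVP//B3LYP-D3(BJ)/def2-SVP in the gas phase and the energies are given in electronic energy, unless something else is named; a barrier is counted from the separated molecules. The blind forecast that the hydrogen member would have the lower barrier does not hold: the barrier in electronic energy above the separated molecules at ωB97M-V/def2-TZVP//B3LYP-D3(BJ)/def2-SVP in the gas phase for the hydrogen member, 13.8 kcal/mol, is higher than that for the fluoro member, 11.6 kcal/mol. On the size of the gap, the blind forecast of 1.5 kcal/mol for the gap by which the hydrogen member would lie below the other, both barriers taken in electronic energy above the separated molecules at ωB97M-V/def2-TZVP//B3LYP-D3(BJ)/def2-SVP in the gas phase, came out 3.7 kcal/mol too large. Put as one comparison, the barrier in electronic energy above the separated molecules at ωB97M-V/def2-TZVP//B3LYP-D3(BJ)/def2-SVP in the gas phase of the fluoro member lies 2.2 kcal/mol below that of the hydrogen member.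

Now go to the transition state of each member. The fluorine stands on C6. The bond to ask about next is C6-N8, and then its partner C5-O1. Bond orders are Wiberg bond orders in the IAO basis, at B3LYP-D3(BJ)/def2-SVP. Which of the two has come further in each member? At the transition state of the hydrogen member, C6-N8 is further along than C5-O1, and C6-N8 is further along than C5-O1 at the transition state of the fluoro member. What about the distances themselves, and the evenness of the two forming bonds? The two members are about the same in the C6-N8 distance, the C5-O1 distance, the mean share of their change in bond order that the two forming bonds have made and the synchronicity, all at the transition state. And where on the path do these structures stand? The transition state is early in both members.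

Where does each reaction end? The reaction energy in electronic energy between the separate, relaxed molecules of the two sides at ωB97M-V/def2-TZVP//B3LYP-D3(BJ)/def2-SVP in the gas phase for the hydrogen member, -35.2 kcal/mol, is higher than that for the fluoro member, -40.5 kcal/mol. One more pair of barriers remains. The barrier in electronic energy above the separated molecules at B3LYP-D3(BJ)/def2-SVP in the gas phase for the hydrogen member, 4.5 kcal/mol, is higher than that for the fluoro member, 2.6 kcal/mol.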